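`N[C:6](=O)[C@H:9](O)[C:3](O)=[O:1]`

A: Begin with the ring at the saddle point: four reacting atoms, O1, C3, C9 and C6. The starting molecule is `N[C:6](=O)[C@H:9](O)[C:3](O)=[O:1]`. C9 bears a hydroxyl group and is bonded both to the amide carbon C6 and to the acid carbon C3, whose carbonyl oxygen is O1.

B: And the product?

A: It is `N[C:6](=O)[O:1]/[C:3](O)=[CH:9]/O`. The amide carbon has moved from carbon to oxygen. C6-O1 forms and C9-C6 breaks. As drawn, C3-O1 drops to a single bond and C9-C3 rises to a double bond.

B: One bond made, one bond broken, two bonds changing their order, all within those four atoms. Where do the geometries come from?

A: The saddle point and the minima on both sides of it were optimised at B3LYP-D3(BJ)/def2-SVP. Every other level is a single point on those structures.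

B: Then the open questions are plain. How high is the climb at the level of the geometries? What does the dispersion term do to it? What does each of the other levels do to it?

A: The convention comes before any energy: barriers are counted from the minimum at the reactant end of the path; unless something else is named they are given in electronic energy, in the gas phase, at B3LYP-D3(BJ)/def2-SVP.

B: Take the dispersion term, then.

A: The calculation finds that at B3LYP-D3(BJ)/def2-SVP, in electronic energy, the D3(BJ) dispersion term moves the barrier, counted from the minimum at the reactant end of the path, by 0.0 kcal/mol, which counts as about the same.

B: What of the two remaining levels?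

A: For the amide shift, going from B3LYP-D3(BJ)/def2-SVP to M06-2X/def2-TZVP//B3LYP-D3(BJ)/def2-SVP, in electronic energy in the gas phase, raises the barrier, counted from the minimum at the reactant end of the path, by 1.9 kcal/mol.

B: And the remaining one?

A: On the same structures, going from B3LYP-D3(BJ)/def2-SVP to ωB97M-V/def2-TZVP//B3LYP-D3(BJ)/def2-SVP, in electronic energy in the gas phase, raises the barrier, counted from the minimum at the reactant end of the path, by 1.7 kcal/mol.

B: Those are the shifts. How high are the barriers themselves, in that order of levels?

A: For this four-atom saddle point, the barrier in electronic energy above the minimum at the reactant end of the path in the gas phase, always with the saddle point and the minima on both sides as optimised at B3LYP-D3(BJ)/def2-SVP, comes to 74.8 kcal/mol at B3LYP-D3(BJ)/def2-SVP, 74.8 kcal/mol at B3LYP/def2-SVP, 76.7 kcal/mol at M06-2X/def2-TZVP and 76.4 kcal/mol at ωB97M-V/def2-TZVP.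

B: And the energy between the two ends of the path, at the level of the geometries?

A: There the computed result is a reaction energy in electronic energy between the minima at the two ends of the path at B3LYP-D3(BJ)/def2-SVP in the gas phase that comes to 22.8 kcal/mol.

B: What does the level lacking the dispersion term give?

A: The single points yield a reaction energy in electronic energy between the minima at the two ends of the path at B3LYP/def2-SVP//B3LYP-D3(BJ)/def2-SVP in the gas phase that comes to 21.7 kcal/mol.

B: Next level.

A: For reactant and product minima one obtains a reaction energy in electronic energy between the minima at the two ends of the path at M06-2X/def2-TZVP//B3LYP-D3(BJ)/def2-SVP in the gas phase that comes to 20.7 kcal/mol.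

B: One level remains.

A: It returns a reaction energy in electronic energy between the minima at the two ends of the path at ωB97M-V/def2-TZVP//B3LYP-D3(BJ)/def2-SVP in the gas phase that comes to 23.6 kcal/mol.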